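A: The step as drawn is `C[Si](C)(C)[C:1]1=[CH:2][CH:3]=[CH:8][C@@:5]1(C)[CH:7]=O>>C[Si](C)(C)[C@@:1]1([CH:7]=O)[C:5](C)=[CH:8][CH:3]=[CH:2]1`. The ring has five carbons. C5 carries a methyl group and a formyl group, whose carbon is C7, and its ring neighbour C1 carries the trimethylsilyl group.

B: And what does the right-hand side change?

A: There the formyl carbon stands on C1, beside the trimethylsilyl group, and C5 keeps only its methyl group as a substituent. C7-C1 forms and C7-C5 breaks.

B: The ring cannot stay as it was, then. Which ring bonds change?

A: The two double bonds of the ring change places. C5-C8 rises to a double bond, and C2-C3 rises to a double bond. C1-C2 drops to a single bond, and C3-C8 drops to a single bond. As drawn, from left to right, this step is a [1,5]-sigmatropic shift of an acyl group around a cyclopentadiene ring.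

B: That leaves the open questions. How high is the saddle point that carries C7 from C5 to C1? Does the product lie below the reactant? And how far do those two numbers differ from one level to another?

A: Start with where the structures come from. The saddle point and the minima on both sides were optimised at B3LYP-D3(BJ)/def2-SVP, and each other level is a single point on those geometries. The level is B3LYP-D3(BJ)/def2-SVP in the gas phase, the energies are given in electronic energy and a barrier is counted from the reactant at its lowest located minimum, unless something else is named. For the shift of the formyl group, the calculation finds a 13.8 kcal/mol barrier in electronic energy above the reactant at its lowest located minimum at B3LYP-D3(BJ)/def2-SVP in the gas phase. The step as a whole comes with a reaction energy that comes to -4.3 kcal/mol in electronic energy between the reactant and the product, each at its lowest located minimum at B3LYP-D3(BJ)/def2-SVP in the gas phase.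

B: What comes out at B3LYP/def2-SVP?

A: This single point yields a 13.2 kcal/mol barrier in electronic energy above the reactant at its lowest located minimum at B3LYP/def2-SVP//B3LYP-D3(BJ)/def2-SVP in the gas phase. For the overall step it has a reaction energy that comes to -2.6 kcal/mol in electronic energy between the reactant and the product, each at its lowest located minimum at B3LYP/def2-SVP//B3LYP-D3(BJ)/def2-SVP in the gas phase. Set against B3LYP-D3(BJ)/def2-SVP, B3LYP/def2-SVP//B3LYP-D3(BJ)/def2-SVP moves the barrier, counted from the reactant at its lowest located minimum, by 0.6 kcal/mol: the two values count as about the same; both barriers are in electronic energy in the gas phase.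

B: Now a different functional, with the basis set unchanged. What does ωB97X-D/def2-SVP give?

A: The saddle point now stands at a 14.1 kcal/mol barrier in electronic energy above the reactant at its lowest located minimum at ωB97X-D/def2-SVP//B3LYP-D3(BJ)/def2-SVP in the gas phase. Reactant and product are separated by a reaction energy that comes to -4.3 kcal/mol in electronic energy between the reactant and the product, each at its lowest located minimum at ωB97X-D/def2-SVP//B3LYP-D3(BJ)/def2-SVP in the gas phase. Set against B3LYP-D3(BJ)/def2-SVP, ωB97X-D/def2-SVP//B3LYP-D3(BJ)/def2-SVP moves the barrier, counted from the reactant at its lowest located minimum, by 0.3 kcal/mol: the two values count as about the same; both barriers are in electronic energy in the gas phase.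

B: Keep that functional and change the basis set. What about ωB97X-D/def2-TZVP?

A: For the passage of C7 between the ring carbons, the calculation has a 14.4 kcal/mol barrier in electronic energy above the reactant at its lowest located minimum at ωB97X-D/def2-TZVP//B3LYP-D3(BJ)/def2-SVP in the gas phase. The overall step carries a reaction energy that comes to -3.7 kcal/mol in electronic energy between the reactant and the product, each at its lowest located minimum at ωB97X-D/def2-TZVP//B3LYP-D3(BJ)/def2-SVP in the gas phase. Set against B3LYP-D3(BJ)/def2-SVP, ωB97X-D/def2-TZVP//B3LYP-D3(BJ)/def2-SVP moves the barrier, counted from the reactant at its lowest located minimum, by 0.6 kcal/mol: the two values count as about the same; both barriers are in electronic energy in the gas phase.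

B: And the last one, ωB97X-D/6-311+G(d,p)?

A: That single point comes to a 14.7 kcal/mol barrier in electronic energy above the reactant at its lowest located minimum at ωB97X-D/6-311+G(d,p)//B3LYP-D3(BJ)/def2-SVP in the gas phase. For the overall step it has a reaction energy that comes to -3.5 kcal/mol in electronic energy between the reactant and the product, each at its lowest located minimum at ωB97X-D/6-311+G(d,p)//B3LYP-D3(BJ)/def2-SVP in the gas phase. Set against B3LYP-D3(BJ)/def2-SVP, ωB97X-D/6-311+G(d,p)//B3LYP-D3(BJ)/def2-SVP moves the barrier, counted from the reactant at its lowest located minimum, by 0.9 kcal/mol: the two values count as about the same; both barriers are in electronic energy in the gas phase.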